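Notes to self on a forecast and how it checked out. The forecaster could see the drawn structures, the list of bonds that change, and what was asked; it could see no length, no bond order and no energy. The step is `C1[C@@H]2C[C@H:7]([OH:6])[C@H:2]12>>C1C(C[CH:7]=[O:6])[CH2:2]1`. Reading the drawing: the reactant `[OH:6][C@H:7]1C[C@H]2C[C@H:2]21` has a hydroxyl group on C7, and C7 is bonded to C2, a carbon shared by a four-membered and a three-membered ring. In the product `[O:6]=[CH:7]CC1C[CH2:2]1` only the three-membered ring remains. C2-H6 forms, O6-H6 breaks, C7-C2 breaks, and O6-C7 rises to a double bond, giving an aldehyde. The reacting atoms O6, H6, C2 and C7 form a ring of four atoms at the transition state.

The forecaster reasoned that such a tight four-atom array is geometrically and electronically unfavourable, so that the barrier of an ordinary alcohol cleaved like this would be very high. It reasoned that opening the four-membered ring of the bicyclic frame should release energy and bring the barrier down. It also thought that C2 could carry developing carbanion character and should therefore accept the proton more readily. For the geometry, the forecaster expected C7-C2 to be markedly stretched. It expected H6 to be still in flight, with C2-H6 well above a normal carbon-hydrogen length. On position, the forecaster argued that the energy release should pull the transition state toward the reactant side, but it judged that the stretched carbon-carbon bond and the partly transferred hydrogen would make it central.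

The data set of Grambow, Pattanaik and Green reports no path followed down from this saddle point; it checked that the motion of the imaginary mode fits the bonds that change. The saddle point and the energies at ωB97X-D3/def2-TZVP are the set's: electronic energies in the gas phase, each side as the set optimised it. Ours, at B3LYP-D3(BJ)/def2-SVP on the set's geometries, are the bond orders (Wiberg, IAO basis), the IAO charges and any energy named at that level.

Geometry comes before energies in these notes. For reference, the optimised structures have C2-H6 measuring 1.08 Å in the product. The saddle point shows C2-H6 measuring 1.34 Å at the transition state. On that forming bond: the forecast of 1.50 Å for C2-H6 came out 0.16 Å too long. The ring bond is next, with C7-C2 measuring 1.52 Å in the reactant. The computed saddle point has C7-C2 measuring 1.80 Å at the transition state. The forecast of 2.10 Å for C7-C2 came out 0.30 Å too long. The hydroxyl bond goes with these two, with O6-H6 measuring 0.96 Å in the reactant and O6-H6 measuring 1.33 Å at the transition state. The mode at the saddle point has a single imaginary frequency of 2133i cm-1.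

Now the energies. The reaction comes out with a -14.1 kcal/mol reaction energy. For the back reaction the calculation gives a reverse barrier of 85.0 kcal/mol above the product. In the forward direction there is a barrier of 70.8 kcal/mol above the reactant. For the height, the blind forecast of 64.0 kcal/mol for the barrier came out 6.8 kcal/mol too low.

What remains is how far each bond has come, in bond orders: C2-H6 stands at 37% of its change in bond order at the transition state, and O6-H6 stands at 68% of its change in bond order. Then C7-C2 stands at 45% of its change in bond order. The three forming and breaking bonds have made 50% of their change in bond order on average. As to where the saddle point sits, the blind forecast that the transition state would be central holds: the saddle point is central.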